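Look at what is drawn before you think about energies. Here is the trifluoromethyl member, `FC(F)(F)/[CH:5]=[CH:4]/[CH:8]=[CH2:2].C/[CH:3]=[CH:7]/C=O>>C[C@@H:3]1[C@@H:5](C(F)(F)F)[CH:4]=[CH:8][CH2:2][C@H:7]1C=O`, and here is the methylthio member, `CS/[CH:5]=[CH:4]/[CH:8]=[CH2:2].C/[CH:3]=[CH:7]/C=O>>CS[C@H:5]1[CH:4]=[CH:8][CH2:2][C@@H:7](C=O)[C@@H:3]1C`. What do you see? In both, the diene end C5 carries the group that varies, and C5 is an atom that gains a bond, as C5-C3 forms. The other diene end, C2, carries only hydrogens, and it closes C2-C7. On the dienophile, C3 bears a methyl group and C7 bears the formyl group. Between the new bonds, C8-C4 rises to a double bond, while C2-C8, C4-C5 and C7-C3 each drop to a single bond. The product is a ring of six carbons. The one change in the pair stands directly on a reacting atom.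

What would you guess from these structures alone? The forecaster reasoned that the methylthio group would give electrons through its lone pair. It reasoned that this would raise the diene's occupied frontier orbital towards the empty orbital of the dienophile. The forecaster thought the trifluoromethyl group would lower that occupied orbital and widen the gap. The forecaster concluded that the methylthio member would have the lower barrier and expected a definite gap between the two.

Turn to the energies: here the level is ωB97M-V/def2-TZVP//B3LYP-D3(BJ)/def2-SVP in the gas phase, energies are told in electronic energy and a barrier is measured from the separated molecules, save where something else is named. Each member's transition state is the endo one; the exo paths are not compared here. The blind forecast that the methylthio member would have the lower barrier holds: the barrier in electronic energy above the separated molecules at ωB97M-V/def2-TZVP//B3LYP-D3(BJ)/def2-SVP in the gas phase for the trifluoromethyl member, 20.8 kcal/mol, is higher than that for the methylthio member, 18.6 kcal/mol. As to the size of the gap, the blind forecast of 5.0 kcal/mol for the gap by which the methylthio member would lie below the other, both barriers taken in electronic energy above the separated molecules at ωB97M-V/def2-TZVP//B3LYP-D3(BJ)/def2-SVP in the gas phase, came out 2.8 kcal/mol too large. From one member to the other, the barrier in electronic energy above the separated molecules at ωB97M-V/def2-TZVP//B3LYP-D3(BJ)/def2-SVP in the gas phase of the trifluoromethyl member lies 2.2 kcal/mol above that of the methylthio member.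

Now go to the transition states. The bond orders are of Wiberg's kind, in the IAO basis and the charges are IAO charges, at B3LYP-D3(BJ)/def2-SVP. Where on the path do the two stand? The transition state is early in both members.

Take each member by itself. C2-C7 at the transition state of the methylthio member, 2.28 Å, is longer than C5-C3, 2.16 Å. C5-C3 at the transition state of the trifluoromethyl member, 2.17 Å, is shorter than C2-C7, 2.36 Å.

Now set the two side by side, beginning at the bond that closes on the changed atom and at the other reacting carbons. The two members are about the same in the C5-C3 distance, the charge on C2, the charge on C7 and the charge on C3, all at the transition state. What differs? C2-C7 at the transition state of the methylthio member, 2.28 Å, is shorter than that bond at the transition state of the trifluoromethyl member, 2.36 Å, and the charge on C5 at the transition state of the methylthio member, -0.23 e, is more negative than that at the transition state of the trifluoromethyl member, -0.19 e.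

Where does the step end? The trifluoromethyl member comes to a reaction energy of -41.8 kcal/mol in electronic energy between the separate, relaxed molecules of the two sides at ωB97M-V/def2-TZVP//B3LYP-D3(BJ)/def2-SVP in the gas phase for the trifluoromethyl member. The methylthio member comes to a reaction energy of -40.8 kcal/mol in electronic energy between the separate, relaxed molecules of the two sides at ωB97M-V/def2-TZVP//B3LYP-D3(BJ)/def2-SVP in the gas phase for the methylthio member.

Does the barrier go along with a bond length at the transition state here?

In this pair the lower barrier in electronic energy above the separated molecules at ωB97M-V/def2-TZVP//B3LYP-D3(BJ)/def2-SVP in the gas phase goes with the shorter C2-C7 distance at the transition state.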